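`C[c:9]1[n:4][cH:3][cH:6][n:7][n:1]1.CS/[CH:2]=[CH:10]/C`

How high is the barrier when `C/[CH:10]=[CH:2]/SC` adds across C9 and C6 of `C[c:9]1[n:4][cH:3][cH:6][n:7][n:1]1`, and what does that number depend on? The ring carries a methyl group on C9, which stands between N1 and N4, and a hydrogen on C6, which stands between C3 and N7. The alkene carries a methylthio group on C2 and a methyl group on C10. C9-C2 and C6-C10 form, C2-C10 drops to a single bond, and N1-N7 and N4-C3 each rise to a double bond, which gives the bicyclic product `CS[C@H]1[C@H](C)[C@H]2C=N[C@]1(C)N=N2`.

The forecaster reasoned that the ring nitrogens should make the ring electron-poor enough to react. It thought the methylthio group should lower the barrier by donating electron density into the alkene. It judged the pairing of C2 with C9 and of C10 with C6 to be mismatched, and it expected that mismatch and the methyl-bearing C9 to push the barrier up. The forecaster reasoned that two sigma bonds replacing two pi bonds should release energy. It expected the bicyclic azo adduct and the lost stabilisation of the ring to take back part of that gain.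

Unless something else is named, an energy here is an electronic energy at ωB97M-V/def2-TZVP on geometries from B3LYP-D3(BJ)/def2-SVP in the gas phase, and a barrier is counted from the separated molecules. For this addition the calculation finds a barrier in electronic energy above the separated molecules at ωB97M-V/def2-TZVP//B3LYP-D3(BJ)/def2-SVP in the gas phase that comes to 24.5 kcal/mol. The blind forecast of 26.0 kcal/mol for the barrier in electronic energy above the separated molecules at ωB97M-V/def2-TZVP//B3LYP-D3(BJ)/def2-SVP in the gas phase was 1.5 kcal/mol too high, which counts as a hit. Across the whole step the calculation arrives at a reaction energy of -15.9 kcal/mol in electronic energy between the separate, relaxed molecules of the two sides at ωB97M-V/def2-TZVP//B3LYP-D3(BJ)/def2-SVP in the gas phase. The blind forecast of -13.0 kcal/mol for the reaction energy in electronic energy between the separate, relaxed molecules of the two sides at ωB97M-V/def2-TZVP//B3LYP-D3(BJ)/def2-SVP in the gas phase was 2.9 kcal/mol too high.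

Where the count starts is a choice. The alternative zero yields a barrier in electronic energy above the complex of the two partners at ωB97M-V/def2-TZVP//B3LYP-D3(BJ)/def2-SVP in the gas phase that comes to 29.9 kcal/mol. The gap between the two zeros can be read at the level of the geometries. Counted from the complex of the two partners the barrier in electronic energy at B3LYP-D3(BJ)/def2-SVP in the gas phase is 8.5 kcal/mol higher than counted from the separated molecules. Keep basis-set superposition in mind: with a double-zeta basis, partners that sit close use each other's basis functions, so the complex and the saddle point both come out a few kcal/mol too low relative to the separated molecules.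

Now the method changes while the structures stay as they are. With the saddle point and the minima on both sides kept as optimised at B3LYP-D3(BJ)/def2-SVP, the barrier in electronic energy above the separated molecules in the gas phase comes to 18.9 kcal/mol at B3LYP-D3(BJ)/def2-SVP, 21.2 kcal/mol at M06-2X/6-311+G(d,p), 24.6 kcal/mol at M06-2X/def2-TZVP, 24.3 kcal/mol at ωB97X-D/6-311+G(d,p) and 24.5 kcal/mol at ωB97M-V/def2-TZVP. Set against the first of these values, going from B3LYP-D3(BJ)/def2-SVP to M06-2X/6-311+G(d,p)//B3LYP-D3(BJ)/def2-SVP, in electronic energy in the gas phase, raises the barrier, counted from the separated molecules, by 2.3 kcal/mol. Likewise, going from B3LYP-D3(BJ)/def2-SVP to M06-2X/def2-TZVP//B3LYP-D3(BJ)/def2-SVP, in electronic energy in the gas phase, raises the barrier, counted from the separated molecules, by 5.7 kcal/mol. Finally, going from B3LYP-D3(BJ)/def2-SVP to ωB97X-D/6-311+G(d,p)//B3LYP-D3(BJ)/def2-SVP, in electronic energy in the gas phase, raises the barrier, counted from the separated molecules, by 5.4 kcal/mol.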